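What do the two sides show at the reacting atoms? The step as drawn is `Fc1ccc([C:3]#[CH:4])cc1.C[BH:1]C>>C[B:1](C)[C:3](c1ccc(F)cc1)=[CH2:4]`.

As drawn, from left to right, this step is a hydroboration of an alkyne by a free monomeric borane, boron and hydrogen adding to one side over four centres.

What stands on the left? One molecule is para-fluorophenylacetylene, a terminal alkyne. Its inner carbon, C3, carries the benzene ring, with the fluorine para to that position; its end carbon, C4, carries one hydrogen. The other molecule is dimethylborane, whose boron B1 carries two methyl groups and the hydrogen H1.

What stands on the right? One molecule, a vinylborane: an alkene with a dimethylboryl group on C3, the carbon that also bears the ring, and a methylene end at C4, whose two hydrogens are the one it had on the left and H1.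

Which bonds are new and which are gone? C3-B1 is a new bond, and it joins boron to the carbon bearing the ring. C4-H1 is a new bond at the end carbon. B1-H1 is lost.

What becomes of the link between the two carbons? C3-C4 is drawn triple on the left and double on the right, and the new bonds to boron and H1 stand at its two ends.

Throughout this class two molecules become one; a single level serves throughout, B3LYP-D3(BJ)/def2-SVP in the gas phase, for geometries and harmonic frequencies too; both reaction energies are taken between the separate, relaxed molecules of the two sides, the reactant side's energy being taken off the product side's; 298.15 K, every species an ideal gas at 1 atm.

This step's reaction energy: -50.6 kcal/mol in electronic energy, -35.2 kcal/mol in free energy; the correction is +15.4 kcal/mol.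

The entropy term alone comes to +11.7 kcal/mol: the product is one molecule where two moved and turned freely, and that motion is now vibration; the rest of the correction, +3.7 kcal/mol, is zero-point energy and thermal enthalpy.

Across all classes, over 22,021 computed steps in which two molecules become one (none larger than 28 non-hydrogen atoms), the median of the corrections is +18.1 kcal/mol and four in five fall between +16.1 kcal/mol and +19.7 kcal/mol; for a step whose class is not counted, that gives: electronic reaction energy plus 18.1 kcal/mol, margin 2.0 kcal/mol. That margin comes from the classes counted, most of them cycloadditions, and does not hold for every class: many steps that join two molecules add only about 15 kcal/mol.

In this class by itself 104 steps are counted: a median correction of +15.4 kcal/mol, with four in five from +13.8 kcal/mol to +16.6 kcal/mol; this step's own correction lies inside that range.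

The reaction energy in free energy of a further step of this class is estimated by its electronic reaction energy plus 15.4 kcal/mol, the margin being 1.6 kcal/mol (how far that range reaches from its median); the two margins come from how far the corrections scatter; the error of the level itself is in neither.

For this step the count of molecules alone leads to -32.5 kcal/mol, the calculation to -35.2 kcal/mol: a gap of 2.7 kcal/mol, outside the count's margin of 2.0 kcal/mol.

The class's rule on this step: -50.6 kcal/mol plus 15.4 kcal/mol gives -35.2 kcal/mol, which is the computed value to the tenth; the nearer estimate is the class's.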